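`C/[N:8]=[C:2](\c1ccoc1)[N:1]=[N+:4]=[N-:6]`

As drawn, a methyl group sits on N8 and a furan ring on C2, and C2 also carries the azide chain through N1, with N4 and N6 beyond it: `C/[N:8]=[C:2](\c1ccoc1)[N:1]=[N+:4]=[N-:6]>>C[n:8]1[c:2](-c2ccoc2)[n:1][n:4][n:6]1`. As drawn, from left to right, this step is an azide-tetrazole ring closure. On the left stands one open-chain unit attached to the furan, in the molecule `C/[N:8]=[C:2](/[N:1]=[N+:4]=[N-:6])c1ccoc1`. C2 is the carbon of an imine-type group, with its double bond to N8. The azide chain is three nitrogens in a row, N1, N4 and N6, drawn with double bonds along it, a formal plus charge on the middle atom N4 and a formal minus charge on the end atom N6. N8 and N6 are the two ends of a chain of five atoms. On the right stands again one molecule, `C[n:8]1[n:6][n:4][n:1][c:2]1-c1ccoc1`, a tetrazole: a five-membered ring of four nitrogens and one carbon. The left side holds one ring, the furan; the right side holds two rings. The new bond is N8-N6, and it closes the tetrazole. The step breaks no bond outright. With the new ring written in alternating single and double bonds, N8-C2 and N1-N4 drop to single bonds and C2-N1 rises to a double bond. The formal charges on N4 and N6 are gone on the right side. The methyl group on N8 and the furan ring on C2 now stand on neighbouring ring atoms. Both reaction energies are differences between the reactant and the product, each at its lowest located minimum, product side less reactant side; the class is one in which one molecule becomes another; the geometries, the harmonic frequencies and the energies all come from one level, B3LYP-D3(BJ)/def2-SVP in the gas phase; each species counts as an ideal gas at 1 atm, 298.15 K. In electronic energy the reaction energy is -17.1 kcal/mol, in free energy -14.7 kcal/mol: this step's correction comes to +2.4 kcal/mol. By itself the entropy term is +1.5 kcal/mol: no molecule is gained or lost, so little free motion is traded for vibration or back; zero-point energy and thermal enthalpy make up the other +0.9 kcal/mol of the correction. Across all classes, over 14,077 computed steps in which one molecule becomes another (none larger than 26 non-hydrogen atoms), the middle one of the corrections is 0.0 kcal/mol; four in five stay between -1.7 kcal/mol and +2.8 kcal/mol; where no class is known, nothing is added to the electronic reaction energy; keep a margin of 2.8 kcal/mol. The 401 steps counted for this class have their median correction at +2.2 kcal/mol, and four in five of the corrections lie between +1.9 kcal/mol and +2.7 kcal/mol; the step told here stands inside that range. The reaction energy in free energy of a further step of this class is estimated by its electronic reaction energy plus 2.2 kcal/mol, the margin being 0.5 kcal/mol, as far as that range reaches from the median; it is the correction's spread that the margin measures: how accurate the reaction energy is at this level is another matter. This step by the coarser rule: -17.1 kcal/mol unchanged, against -14.7 kcal/mol from the calculation, a gap of 2.4 kcal/mol, inside that rule's margin of 2.8 kcal/mol. The class's rule on this step: -17.1 kcal/mol plus 2.2 kcal/mol gives -14.9 kcal/mol, 0.2 kcal/mol from the computed -14.7 kcal/mol, inside the class's margin of 0.5 kcal/mol; of the two the class's rule lands nearer.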